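Bonds to make and bonds to change, by atom label, all from the drawn reaction: `O=c1o[cH:3][cH:1][cH:9][c:8]1F.c1coc([C:4]#[CH:2])c1>>O=C1O[C@H:3]2[CH:1]=[CH:9][C@:8]1(F)[CH:2]=[C:4]2c1ccco1`. The step drawn here, read from left to right, is a Diels-Alder reaction of a 2-pyrone with an alkyne.

Two carbon-carbon bonds form: C8-C2 and C3-C4. None of the drawn bonds breaks, and four change order. C8-C9 drops to a single bond, and so does C1-C3. C9-C1 rises to a double bond. C2-C4 starts as a triple bond and ends as a double bond.

The pyrone `O=c1o[cH:3][cH:1][cH:9][c:8]1F` is a six-membered ring of five carbons and one oxygen. Going round it: the ring oxygen, C3, C1, C9, C8, the carbonyl carbon, and back to the ring oxygen. The diene runs over C3, C1, C9 and C8, with its ends at C3 and C8. C3 bears a hydrogen and the ring oxygen. C1 and C9 bear one hydrogen each. C8 bears the fluorine and the carbonyl carbon.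

The alkyne `[CH:2]#[C:4]c1ccco1` is terminal. C2 bears a hydrogen, and C4 bears a furan ring, attached through a furan carbon next to the furan oxygen. As drawn, the hydrogen-bearing alkyne carbon bonds to the fluorine-bearing ring carbon, and the furan-bearing alkyne carbon bonds to the carbon beside the ring oxygen.

The product `O=C1O[C@H:3]2[CH:1]=[CH:9][C@:8]1(F)[CH:2]=[C:4]2c1ccco1` has a new six-membered carbon ring through C3, C1, C9, C8, C2 and C4, with double bonds at C9-C1 and C2-C4. The ester link of the old pyrone now bridges that ring from C3 to C8. C3 and C8 are the two bridgeheads, with the hydrogen on C3 and the fluorine on C8.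

In this class two molecules meet at the saddle point; level, geometries and harmonic frequencies: B3LYP-D3(BJ)/def2-SVP, gas phase; both barriers count from the separated molecules.

Vibrations keep half a quantum each even at absolute zero: the zero-point energy; its change on the way to the saddle point goes into the barrier.

A correction of +0.6 kcal/mol leads from 15.1 kcal/mol in electronic energy to 15.7 kcal/mol with zero-point energy.

157 reactions counted for the class: a median correction of +0.7 kcal/mol, four in five between +0.5 kcal/mol and +1.0 kcal/mol.

Among these reactions a correction of +0.7 kcal/mol brought the electronic barrier to the one with zero-point energy, within a margin of 0.3 kcal/mol, in at least four cases in five.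

Here: 15.8 kcal/mol by the sum, 15.7 kcal/mol by the calculation: 0.1 kcal/mol apart, inside the margin.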